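`c1c(C2CC2)[cH:3][cH:8][cH:6][c:4]1[O:10][CH2:11][CH:9]=[CH2:2]>>C1=C(C2CC2)[CH:3]=[CH:8][C@H:6]([CH2:2][CH:9]=[CH2:11])[C:4]1=[O:10]`

`Fc1c(F)c(F)c(-c2c[c:4]([O:10][CH2:11][CH:9]=[CH2:2])[cH:6][cH:8][cH:3]2)c(F)c1F>>Fc1c(F)c(F)c(C2=C[C:4](=[O:10])[C@H:6]([CH2:2][CH:9]=[CH2:11])[CH:8]=[CH:3]2)c(F)c1F`

Taken from left to right as drawn, the one reaction is a Claisen-type [3,3]-sigmatropic rearrangement of an allyl vinyl or allyl aryl ether, sulfide or amine and so is the other.

The cyclopropyl member and the pentafluorophenyl member share one reacting framework. On the left-hand side of each, a benzene ring carries the oxygen O10 at C4, and O10 is bonded to an allyl chain of C11, C9 and C2, with a double bond between C9 and the terminal carbon C2. C6 is a ring carbon bearing hydrogen, bonded to C4 and C8. The right-hand side of each is a cyclohexadienone with its ketone at C4 and the allyl chain on C6, bonded there through C2. C6-C2 forms and O10-C11 breaks. C4-O10 rises to a double bond. C11-C9 rises to a double bond, and C9-C2 drops to a single bond. In the ring, C6-C4 drops to a single bond, C6-C8 drops to a single bond, and C8-C3 rises to a double bond.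

The one changed group stands on an unlabelled ring carbon: a cyclopropyl group in the cyclopropyl member, a pentafluorophenyl group in the pentafluorophenyl member. On the left-hand side, that carbon is bonded to C3 and to an unlabelled ring carbon bearing hydrogen, which is bonded to C4. The group thus sits next to C3, two ring bonds from C4 and three from C6. On the right-hand side it occupies the same position, on a carbon singly bonded to C3 and doubly bonded to the unlabelled neighbour of C4.

A reaction energy is, for both members, the difference between the reactant and the product, each at its lowest located minimum, left-hand side subtracted from right-hand side; the four numbers rest on the structures optimised at B3LYP-D3(BJ)/def2-SVP; reaction energies are ranked with their signs, the more negative being the lower, and not ranked at 1.0 kcal/mol or less apart; the reaction energies compared are electronic ones, for the gas phase.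

For the reaction energy at B3LYP-D3(BJ)/def2-SVP the calculation returns 9.2 kcal/mol for the cyclopropyl member and 12.0 kcal/mol for the pentafluorophenyl member: the cyclopropyl member is lower in reaction energy by 2.8 kcal/mol.

The cyclopropyl member's reaction energy at ωB97M-V/def2-TZVP amounts to 7.9 kcal/mol, the pentafluorophenyl member's to 10.9 kcal/mol; the cyclopropyl member's reaction energy is the lower of the two, by 3.0 kcal/mol.

Subtracting the cyclopropyl member's reaction energy from the pentafluorophenyl member's gives the energy of a formal exchange: the pentafluorophenyl member's reaction forwards, the cyclopropyl member's backwards.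

The shifts from B3LYP-D3(BJ)/def2-SVP to ωB97M-V/def2-TZVP are -1.3 kcal/mol (the cyclopropyl member) and -1.1 kcal/mol (the pentafluorophenyl member): the difference goes from +2.8 kcal/mol to +3.0 kcal/mol, a change of 0.2 kcal/mol.

Within the class (1,459 counted pairs from 1,490 reactions), by size, reaction energies shift by 1.1 kcal/mol in the median and differences change by 0.7 kcal/mol; eight in ten differences change by no more than 1.5 kcal/mol; of 1,071 pairs with a lower member at B3LYP-D3(BJ)/def2-SVP, that member is still the lower at ωB97M-V/def2-TZVP in 929, the other one in 1, and the call is too close in 141; that count includes this pair.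

On a further pair from this class, no correction is applied: the difference at B3LYP-D3(BJ)/def2-SVP is taken over at ωB97M-V/def2-TZVP, and eight times out of ten that misses by 1.5 kcal/mol or less; the lower member stays the lower in 929 of 1,071 pairs that can be ranked; for a single reaction energy the median shift is 1.1 kcal/mol, above the difference's 0.7 kcal/mol yet under two times that; the 1.5 kcal/mol reflects how the differences scatter, not how accurate either level is.

Held against that rule, this pair's difference changes by 0.2 kcal/mol, within the rule's 1.5 kcal/mol; the cyclopropyl member stays the lower member, at B3LYP-D3(BJ)/def2-SVP and at ωB97M-V/def2-TZVP.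

How often such an estimate holds was counted on some computed cases of the class; for further cases it may hold less often.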